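Two groups flank the reacting atoms of `C[Si](C)(C)C[CH2:4][C:2][O:3]C>>C[Si](C)(C)C/[CH:4]=[CH:2]\[O:3]C`: a methoxy group on C2 through O3, and a trimethylsilylmethyl group on C4. As drawn, from left to right, this step is a 1,2-shift of hydrogen in a singlet carbene.

The reactant, `C[O:3][C:2][CH2:4]C[Si](C)(C)C`, is a neutral open chain that holds no ring. Its carbene carbon C2 is drawn with two bonds and no hydrogen: one bond to O3 and one to C4. O3 links C2 to a methyl group and has no further neighbour. C4 is a methylene carbon with four neighbours: C2, the hydrogen H4, a second hydrogen, and the methylene carbon of the trimethylsilylmethyl group. That methylene carbon stands between C4 and the silicon atom, and the silicon atom bears three methyl groups. Silicon is bonded to neither reacting carbon: one carbon separates it from C4, and two carbons separate it from C2. Read from the methyl group on oxygen, the heavy atoms run through O3, C2, C4, the methylene carbon and silicon in one unbranched chain, and this order of connection is the same on both sides of the reaction.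

The change lies at the two adjacent carbons. H4-C4 breaks and H4-C2 forms in the same step, and C4-C2 rises to a double bond. One bond to hydrogen is lost and one is made, and reactant and product contain the same atoms.

New in the product, `C[O:3]/[CH:2]=[CH:4]\C[Si](C)(C)C`, are the H4-C2 bond and the C4-C2 double bond: C2 now bears the former H4 and the methoxy group, C4 bears one hydrogen and the trimethylsilylmethyl group, and the drawing places these two groups on the same side of the double bond.

In this class one molecule passes through the saddle point; level, geometries and harmonic frequencies: B3LYP-D3(BJ)/def2-SVP; an ideal gas, 298.15 K, 1 atm; barriers count from the reactant at its lowest located minimum. The Gibbs free energy of activation is the electronic barrier plus the changes in zero-point energy and thermal enthalpy, plus the entropy term, which is minus the temperature times the change in entropy. In electronic energy 18.4 kcal/mol, in free energy 16.4 kcal/mol: this reaction's correction comes to -2.0 kcal/mol. Four in five of 117 counted reactions of the class show a correction from -2.6 kcal/mol to -0.8 kcal/mol, median -1.6 kcal/mol; here it lies inside that range. A margin of 1.0 kcal/mol around the electronic barrier less 1.6 kcal/mol took in at least four in five of these reactions: keep it for a further reaction. What the median correction gives here, 16.8 kcal/mol, misses the computed 16.4 kcal/mol by 0.4 kcal/mol: inside the margin.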